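`Fc1cc(F)cc(-[n:3]2[n:2][n:4][c:7](-c3ccccc3)[n:6]2)c1`

The reactant is a five-membered ring of four nitrogens and one carbon. N3 carries a difluorophenyl group, C7 carries a phenyl group, and these two substituted atoms are linked on one side through N6 alone and on the other through the pair N2 and N4. The step as drawn is `Fc1cc(F)cc(-[n:3]2[n:2][n:4][c:7](-c3ccccc3)[n:6]2)c1>>Fc1cc(F)cc([N-:3][N+:6]#[C:7]c2ccccc2)c1.[N:2]#[N:4]`. As drawn, from left to right, this step is a loss of dinitrogen from a 2,5-disubstituted tetrazole to a nitrile imine. On the right of the arrow, N2 and N4 stand apart as a triply bonded molecule, while N3, N6 and C7 remain joined in an open chain, with a formal negative charge on N3, a formal positive charge on N6 and a triple bond between N6 and C7. Two ring bonds break, C7-N4 and N3-N2, and both aryl groups stay where they were.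

From these structures alone, one would expect a price for opening the ring. The forecaster reasoned that the ring would give up its stabilisation before any gain from dinitrogen could be felt. It expected the products to lie above the tetrazole, since a neutral ring would be traded for a charge-separated dipole and a small molecule. The forecaster judged the barrier from that cost. The transition state should already look like the separating fragments, which would make it late.

The two bonds were not expected to break evenly. The forecaster reasoned that N3-N2 would be the weaker bond. It also reasoned that the difluorophenyl group would take up the negative charge developing on N3. The forecaster thought that C7-N4 would be reinforced by the phenyl group and would give way only as the triple bond to N6 formed. N3-N2 should stretch first and C7-N4 should follow, in one concerted motion through a single transition state with no intermediate on the way.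

The path can now be followed from the ring onward. Unless something else is named, an energy here is an electronic energy at B3LYP-D3(BJ)/def2-SVP in the gas phase, and a barrier is counted from the minimum at the reactant end of the path. By bond order is meant the Wiberg bond order in the IAO basis. The bonds to watch are C7-N4 and N3-N2. 50% into the stretch of the path in which the bonds change, the electronic energy at B3LYP-D3(BJ)/def2-SVP in the gas phase stands at 34.6 kcal/mol above the minimum at the reactant end of the path; C7-N4 is 1.59 Å long (bond order 0.80), N3-N2 is 2.16 Å long (0.39).

Where on this path does the transition state lie? The transition state comes at 60% of the stretch of the path in which the bonds change. The calculation gives a 37.1 kcal/mol barrier in electronic energy above the minimum at the reactant end of the path at B3LYP-D3(BJ)/def2-SVP in the gas phase. Beside it stands a 45.3 kcal/mol barrier in electronic energy above the minimum at the reactant end of the path at ωB97M-V/def2-TZVP//B3LYP-D3(BJ)/def2-SVP in the gas phase. As for the height, the blind forecast of 42.0 kcal/mol for the barrier in electronic energy above the minimum at the reactant end of the path at B3LYP-D3(BJ)/def2-SVP in the gas phase came out 4.9 kcal/mol too high. Regarding position, the blind forecast that the transition state would be late holds: judged by how far the bond changes have come, the transition state is late. The forecast that the path would run in one stage holds: the path has a single stage.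

Do C7-N4 and N3-N2 change together or one after the other? The forecast that N3-N2 would change before C7-N4 along the path holds: along the path N3-N2 changes before C7-N4. N3-N2 is half changed at 28% of the stretch of the path in which the bonds change, and C7-N4 is half changed at 55% of that stretch.

Past the saddle point the bonds to read are again C7-N4 and N3-N2. 74% into the stretch of the path in which the bonds change, the electronic energy at B3LYP-D3(BJ)/def2-SVP in the gas phase stands at 33.9 kcal/mol above the minimum at the reactant end of the path; C7-N4 is 2.03 Å long (bond order 0.26), N3-N2 is 2.32 Å long (0.17). At 74% of that stretch the path is not yet at its end: the energy there lies 17.8 kcal/mol above the minimum at the product end of the path. The calculation gives a reaction energy in electronic energy between the minima at the two ends of the path at B3LYP-D3(BJ)/def2-SVP in the gas phase that comes to 16.1 kcal/mol.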